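On seeing `[H]/N=[C:3](\C)[N:7](C)/[C:4](C)=[N:1]/[H]>>[H]/N=[C:3](\C)[NH:1]/[C:4](C)=[N:7]/C`, the forecaster thought of an imidoyl group moving across an amidine unit. The drawing supports a plain reading of the atoms. In the reactant, C3 carries a methyl group and an imino nitrogen and is bonded to N7, the central nitrogen, which bears a methyl group of its own. C4 carries a methyl group as well and is doubly bonded to N1, which bears a hydrogen. In the product, C3 is bonded to N1, and the methylated N7 is doubly bonded to C4. So N1-C3 forms, C3-N7 breaks, C4-N7 rises to a double bond and N1-C4 drops to a single bond, all in the same step. The reacting atoms C3, N7, C4 and N1 form a ring of four atoms at the transition state.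

The forecaster pictured N1 attacking C3 with its lone pair. It expected N7 to leave with its lone pair restored to the remaining amidine. The forecaster thought the product should be about as stable as the reactant or a little more stable. An almost thermoneutral step should have its transition state near the midpoint. The forming and breaking bonds should be stretched to similar lengths. A four-centre geometry should also pay a penalty in its angles on top of a partial loss of amidine conjugation. The forecaster reasoned that this cost would fix the height of the barrier. The forecaster inferred a figure for the barrier, a distance for each of N1-C3 and C3-N7, and a central transition state.

The geometry of the path can be taken up ahead of any energy. Along the breaking bond the calculation places C3-N7 at 1.41 Å at the reactant end of the path, and next comes C3-N7 at 1.74 Å at the transition state. The forecast of 1.95 Å for C3-N7 came out 0.21 Å too long. The forming bond is the other distance of interest, and the optimised structure shows N1-C3 at 1.68 Å. The forecast of 1.98 Å for N1-C3 came out 0.30 Å too long. The same bond ends up as N1-C3 at 1.40 Å at the product end of the path. Set side by side at the saddle point, N1-C3 at the transition state, 1.68 Å, is shorter than C3-N7, 1.74 Å.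

The next question is the look of the saddle point, and for it by bond order is meant the Wiberg bond order in the IAO basis, by charge the IAO charge, at B3LYP-D3(BJ)/def2-SVP. The two bonds to C3 show a bond order of 0.65 for N1-C3 at the transition state and a bond order of 0.57 for C3-N7. For the pair C4-N7 and N1-C4 the same structure has a bond order of 1.43 for C4-N7 and a bond order of 1.43 for N1-C4. In terms of progress, N1-C3 has made 59% of its change in bond order, and C3-N7 has made 48% of its change in bond order. On average the two forming and breaking bonds stand at 53% of their change in bond order, with a synchronicity of 0.90 at the transition state. The blind forecast that the transition state would be central holds: this is a central transition state.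

The last question is the energy of the step: what follows is electronic energy at ωB97M-V/def2-TZVP on geometries from B3LYP-D3(BJ)/def2-SVP in the gas phase wherever nothing else is named, with each barrier counted from the minimum at the reactant end of the path. The step as a whole comes to a reaction energy of -2.1 kcal/mol in electronic energy between the minima at the two ends of the path at ωB97M-V/def2-TZVP//B3LYP-D3(BJ)/def2-SVP in the gas phase. For the climb to the saddle point, on the geometries optimised at B3LYP-D3(BJ)/def2-SVP, the saddle point's and those of the minima on both sides, the barrier in electronic energy above the minimum at the reactant end of the path in the gas phase comes to 47.4 kcal/mol at B3LYP-D3(BJ)/def2-SVP, 48.8 kcal/mol at M06-2X/def2-TZVP and 47.1 kcal/mol at ωB97M-V/def2-TZVP. The blind forecast of 32.0 kcal/mol for the barrier in electronic energy above the minimum at the reactant end of the path at ωB97M-V/def2-TZVP//B3LYP-D3(BJ)/def2-SVP in the gas phase came out 15.1 kcal/mol too low.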